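A: Start from the drawing, `C[C@@H]1[C@H:9]([C:7]#[N:1])[C@@H:5]1[CH3:3]`. A three-membered carbon ring carries three groups: a cyano group on C9, a methyl group on the neighbouring ring carbon C5, and a second methyl group on the remaining ring carbon, which takes no part.

B: Which atoms are in play, then?

A: The methyl carbon C3 holds H3. Go round from H3 through C3, C5, C9 and C7 to N1 and you count a ring of six atoms. The product is `C[C@H]([CH:9]=[C:7]=[NH:1])[CH:5]=[CH2:3]`. N1-H3 forms, C3-H3 breaks and the ring bond C5-C9 breaks. C5-C3 rises to a double bond, C9-C7 rises to a double bond, and C7-N1 drops to a double bond.

B: What would one expect from the structures alone?

A: The forecaster reasoned that opening the small ring should help the climb. It thought the cyano group would accept a hydrogen only reluctantly, and that giving up triple-bond character should be costly. For a neutral thermal hydrogen shift from a methyl group it expected a high activation.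

B: And the sequence of events?

A: The forecaster pictured C3-H3 stretching while the hydrogen would still be distant from nitrogen, with N1-H3 expected to build up afterwards. It expected a central transition state, since the forecaster thought the step would be somewhat uphill. It expected one continuous stage.

B: Then set the conventions and walk the path.

A: On energies, what follows is electronic energy at B3LYP-D3(BJ)/def2-SVP in the gas phase wherever nothing else is named, with each barrier counted from the minimum at the reactant end of the path. On bonding, bond orders are Wiberg bond orders in the IAO basis. Look at the hydrogen between its two partners and at the ring bond: at 25% of the stretch of the path in which the bonds change the electronic energy at B3LYP-D3(BJ)/def2-SVP in the gas phase is 25.2 kcal/mol above the minimum at the reactant end of the path, with N1-H3 at 1.89 Å (bond order 0.06), C3-H3 at 1.10 Å (0.88), C5-C9 at 1.86 Å (0.73).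

B: Where does the top of the path lie?

A: The calculation finds that the transition state comes at 64% of the stretch of the path in which the bonds change. Its height comes out as a 48.3 kcal/mol barrier in electronic energy above the minimum at the reactant end of the path at B3LYP-D3(BJ)/def2-SVP in the gas phase. On the same geometry the calculation gives a 54.7 kcal/mol barrier in electronic energy above the minimum at the reactant end of the path at ωB97M-V/def2-TZVP//B3LYP-D3(BJ)/def2-SVP in the gas phase.

B: How does the estimate of the height compare?

A: On the height, the blind forecast of 40.0 kcal/mol for the barrier in electronic energy above the minimum at the reactant end of the path at B3LYP-D3(BJ)/def2-SVP in the gas phase came out 8.3 kcal/mol too low.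

B: And the position of that top?

A: On the position, the blind forecast that the transition state would be central does not hold: judged by how far the bond changes have come, the transition state is late.

B: Now past the top. What should I watch?

A: Watch again where H3 stands between C3 and N1, and the gap between C5 and C9. The calculation shows that at 75% of the stretch of the path in which the bonds change the electronic energy at B3LYP-D3(BJ)/def2-SVP in the gas phase is 44.9 kcal/mol above the minimum at the reactant end of the path, with N1-H3 at 1.10 Å (bond order 0.72), C3-H3 at 1.77 Å (0.15), C5-C9 at 2.16 Å (0.17).

B: Do the bonds change one by one? Where does each reach its midpoint?

A: For the hydrogen transfer, C3-H3 reaches half of its change at 61% of the stretch of the path in which the bonds change, and N1-H3 reaches half of its change at 62% of that stretch. For the ring bond, C5-C9 reaches half of its change at 57% of that stretch.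

B: What does that leave of the sequence?

A: On the sequence, the blind forecast that C3-H3 would change before N1-H3 along the path stays open: the calculation does not settle it.

B: And the number of stages?

A: On the shape of the path, the forecast that the path would run in one stage holds: the path runs in one stage.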